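In `CC[C:6](C)=[C:7]=O.CC(C)C=[C:3]=[O:9]>>CC[C@@:6]1(C)[C:7](=O)[O:9]/[C:3]1=C\C(C)C`, the bonds to be made are C6-C3 and C7-O9, and the bonds to be reduced are C6-C7 and C3-O9, each of which drops to a single bond. The step drawn here, read from left to right, is a [2+2] cycloaddition of two ketenes to a 4-alkylidene beta-lactone (the diketene type).

What are the two molecules? `CC[C:6](C)=[C:7]=O` is a ketene in which C6 bears a methyl group and an ethyl group and is double-bonded to C7. C7 carries a second double bond, to an oxygen atom that has no label. `CC(C)C=[C:3]=[O:9]` is a ketene too. Its C3 stands between O9 and an unlabelled carbon that bears one hydrogen and an isopropyl group, with a double bond to each.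

Which atoms of each ketene take part? In the ketene with the ethyl group, they are its two carbons, C6 and C7. In the ketene with the isopropyl group, they are C3 and O9. The new bond C6-C3 joins the substituted carbon of the one ketene to the middle carbon of the other. The new bond C7-O9 joins the middle carbon of the one to the oxygen of the other.

What is new in the product? `CC[C@@:6]1(C)[C:7](=O)[O:9]/[C:3]1=C\C(C)C` holds a ring of four atoms: C6, C7, O9 and C3. C6 now bears four carbons and is drawn as a stereocentre of one configuration. C7 bears O9 beside its carbonyl oxygen. C3 bears O9 and an exocyclic double bond, drawn with the isopropyl group cis to O9.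

Both barriers are electronic energies in the gas phase, counted from the separated molecules, on geometries from B3LYP-D3(BJ)/def2-SVP. At B3LYP-D3(BJ)/def2-SVP this step's barrier is 15.1 kcal/mol, at ωB97M-V/def2-TZVP 16.1 kcal/mol: a move by +1.0 kcal/mol. That move has a median of +2.4 kcal/mol in its class (266 steps computed alike) and runs from +0.7 kcal/mol to +3.4 kcal/mol in eight of ten: this step lies inside that span. What to allow for on a next step of this class computed alike: 1.7 kcal/mol around the barrier at B3LYP-D3(BJ)/def2-SVP with the class's median added, as in eight of ten or more of these steps. Held against this step: the sum, 17.5 kcal/mol, lies 1.4 kcal/mol from the barrier at ωB97M-V/def2-TZVP, 16.1 kcal/mol: inside the allowance.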